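How high is the barrier between the phthalimide oxyl and one hydrogen of a methyl group on the substrate's nitrogen? Let us write the step on the board: `C[N:4]([C@H](c1c(ccc2c1cccc2)O)c1cccs1)[CH3:5].c12C([N:2](C(c1cccc2)=O)[O:9])=O>>c1cccc2c1c(c(cc2)O)[C@@H]([N:4]([CH2:5])C)c1sccc1.c1cccc2C([N:2]([OH:9])C(c12)=O)=O`. The reaction is a hydrogen atom transfer to the phthalimide N-oxyl radical.

We read the left side slowly. N4 carries two methyl groups and a carbon that bears a thiophene ring and a naphthalene ring with a hydroxyl group. The labelled methyl carbon is C5, and H5 is one of its hydrogens. The phthalimide oxyl has O9 on N2, and N2 stands between two carbonyl groups.

Now the right side. H5-O9 forms and C5-H5 breaks. O9 carries the former H5 as a hydroxyl group on N2, and C5 is drawn as a carbon radical on N4. The substrate's own hydroxyl group is drawn unchanged on both sides of the arrow.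

That leaves us with several open questions. What do the bonds to H5 look like at the saddle point? C5 is bonded to N4, and O9 is bonded to N2, each by a bond drawn as single on both sides. Do those neighbouring bonds keep their lengths? And what does the transfer cost?

We take H5 first. The transition state has 1.50 Å for H5-O9 and 1.19 Å for C5-H5. For reference, we write beside it C5-H5 at 1.10 Å at the start of the path and H5-O9 at 1.00 Å at the product end of the path.

Now the neighbours. For the bond between C5 and N4, the calculation returns C5-N4 measuring 1.45 Å at the reactant end, C5-N4 at 1.39 Å in the transition structure and C5-N4 at 1.36 Å at the product end of the path. On the other partner, the optimised structures have N2-O9 of length 1.25 Å at the reactant end, N2-O9 at 1.31 Å at the transition state and N2-O9 at 1.36 Å at the path's product end.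

We come to the energies, and we note on the board the setting: gas-phase free energy (low modes treated after Grimme, at 298 K and 1 atm), with barriers counted from the two partners' complex. The neural network potential OrbMol v2 gave both energies and geometries. The potential mimics ωB97M-V with def2-TZVPD. Electronic energies were corrected by a small network trained on similar steps at the potential's target DFT level.

So, how high is the climb that we asked about at the beginning? The computed step has a 10.5 kcal/mol barrier. And where does the step stop? On the far side of the arrow we find a reaction energy that comes to 1.5 kcal/mol from the first minimum to the last, where the products stay together as one complex. Just one starting arrangement and conformer of the partners was followed. Not drawn is a hydrogen bond at all three points, from a hydroxyl hydrogen that stays on its atom to a carbonyl oxygen (two bonds from N2). Thermal terms were taken from the uncorrected potential.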